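Question: how high is the barrier of the cycloaddition of `[CH2:3]=[CH:1]/[CH:9]=[CH:8]/OC(C)=O` with `O=C/[CH:7]=[CH:6]/Cl`, and how does that number differ among the levels applied to the same optimised structures?

At the saddle point the reacting atoms form a ring of six: C3, C1, C9 and C8 from `CC(=O)O/[CH:8]=[CH:9]/[CH:1]=[CH2:3]`, C6 and C7 from `O=C/[CH:7]=[CH:6]/Cl`. The four-carbon chain is s-cis there, and the approach is exo. The drawn structures tell what has to happen inside that ring. C3-C7 forms and C8-C6 forms, and these two new bonds join the two molecules. C3-C1 drops to a single bond, and C9-C8 drops to a single bond. C1-C9 rises to a double bond. C7-C6 drops to a single bond. The acetoxy group stays on C8, the chlorine on C6 and the aldehyde group on C7, so the product `CC(=O)O[C@H]1C=CC[C@H](C=O)[C@H]1Cl` is a cyclohexene with three neighbouring substituted carbons.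

The saddle point and the minima on both sides were optimised at B3LYP-D3(BJ)/def2-SVP in the gas phase; each other level is a single point on those structures. What does each level give for the barrier? What does it give for the reaction energy? Which way, and by how much, is each barrier shifted against that of the geometry's own level?

As a convention, energies are given in electronic energy at B3LYP-D3(BJ)/def2-SVP in the gas phase, unless something else is named, and a barrier is counted from the separated molecules. The geometry's own level yields a barrier of 11.8 kcal/mol in electronic energy above the separated molecules at B3LYP-D3(BJ)/def2-SVP in the gas phase. For the single points, the calculation finds a barrier of 23.5 kcal/mol in electronic energy above the separated molecules at B3LYP/6-31G(d)//B3LYP-D3(BJ)/def2-SVP in the gas phase. Next stands a barrier of 23.8 kcal/mol in electronic energy above the separated molecules at B3LYP/def2-SVP//B3LYP-D3(BJ)/def2-SVP in the gas phase. Then comes a barrier of 16.8 kcal/mol in electronic energy above the separated molecules at B3LYP-D3(BJ)/def2-TZVP//B3LYP-D3(BJ)/def2-SVP in the gas phase. A change of name brings a barrier of 10.3 kcal/mol in electronic energy above the separated molecules at PBE0-D3(BJ)/def2-SVP//B3LYP-D3(BJ)/def2-SVP in the gas phase. The remaining single point has a barrier of 18.8 kcal/mol in electronic energy above the separated molecules at ωB97M-V/def2-TZVP//B3LYP-D3(BJ)/def2-SVP in the gas phase.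

Now the reaction energies, in the same order. The optimisation level has a reaction energy in electronic energy between the separate, relaxed molecules of the two sides at B3LYP-D3(BJ)/def2-SVP in the gas phase that comes to -43.3 kcal/mol. The single points begin with a reaction energy in electronic energy between the separate, relaxed molecules of the two sides at B3LYP/6-31G(d)//B3LYP-D3(BJ)/def2-SVP in the gas phase that comes to -32.4 kcal/mol. Beside it stands a reaction energy in electronic energy between the separate, relaxed molecules of the two sides at B3LYP/def2-SVP//B3LYP-D3(BJ)/def2-SVP in the gas phase that comes to -33.0 kcal/mol. There is also a reaction energy in electronic energy between the separate, relaxed molecules of the two sides at B3LYP-D3(BJ)/def2-TZVP//B3LYP-D3(BJ)/def2-SVP in the gas phase that comes to -34.5 kcal/mol. Computed next is a reaction energy in electronic energy between the separate, relaxed molecules of the two sides at PBE0-D3(BJ)/def2-SVP//B3LYP-D3(BJ)/def2-SVP in the gas phase that comes to -52.6 kcal/mol. The series closes with a reaction energy in electronic energy between the separate, relaxed molecules of the two sides at ωB97M-V/def2-TZVP//B3LYP-D3(BJ)/def2-SVP in the gas phase that comes to -45.2 kcal/mol.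

Finally the shifts of the barrier. Going from B3LYP-D3(BJ)/def2-SVP to B3LYP/6-31G(d)//B3LYP-D3(BJ)/def2-SVP, in electronic energy in the gas phase, raises the barrier, counted from the separated molecules, by 11.6 kcal/mol. Going from B3LYP-D3(BJ)/def2-SVP to B3LYP/def2-SVP//B3LYP-D3(BJ)/def2-SVP, in electronic energy in the gas phase, raises the barrier, counted from the separated molecules, by 12.0 kcal/mol. Going from B3LYP-D3(BJ)/def2-SVP to B3LYP-D3(BJ)/def2-TZVP//B3LYP-D3(BJ)/def2-SVP, in electronic energy in the gas phase, raises the barrier, counted from the separated molecules, by 5.0 kcal/mol. Going from B3LYP-D3(BJ)/def2-SVP to PBE0-D3(BJ)/def2-SVP//B3LYP-D3(BJ)/def2-SVP, in electronic energy in the gas phase, lowers the barrier, counted from the separated molecules, by 1.5 kcal/mol. Going from B3LYP-D3(BJ)/def2-SVP to ωB97M-V/def2-TZVP//B3LYP-D3(BJ)/def2-SVP, in electronic energy in the gas phase, raises the barrier, counted from the separated molecules, by 7.0 kcal/mol.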